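In `C[Si](C)(C)C[C@H:5]1O[CH2:1][CH:9]=[CH:7]1>>C[Si](C)(C)C[c:5]1o[cH:1][cH:9][cH:7]1.[H][H]`, one bond has to be made, H5-H1, and two have to be broken, H5-C5 and C1-H1. As drawn, from left to right, this step is a loss of dihydrogen from a five-membered ring (a 1,4-elimination across the ring). The reactant is a dihydrofuran: a five-membered ring of one oxygen and four carbons, in which the oxygen joins C1 to C5 and the carbon chain runs from C5 through C7 and C9 back to C1. The one double bond of the ring lies between C7 and C9, and each of these two carbons bears one hydrogen. C5 is a stereocentre. It carries H5, the ring oxygen, C7 and a methylene group outside the ring, and that methylene group is bonded to a silicon atom with three methyl groups. The silicon is bonded to no reacting atom. C1 is a ring methylene carbon: it carries H1, a second hydrogen, the ring oxygen and C9. H5 and H1 thus stand on the two carbons that flank the oxygen, and the double bond lies between those same two carbons along the other side of the ring. The second hydrogen on C1 is absent from the bonds that change. H5 and H1 end up as dihydrogen. The ring keeps its five atoms and becomes a furan: C5-C7 rises to a double bond, C9-C1 rises to a double bond, and C7-C9 drops to a single bond. C5 now bears the trimethylsilylmethyl group and no hydrogen, and C1 bears one hydrogen. Electronic energies in the gas phase, barriers from the reactant at its lowest located minimum; both levels on geometries from B3LYP-D3(BJ)/def2-SVP. 48.5 kcal/mol at B3LYP-D3(BJ)/def2-SVP, 51.6 kcal/mol at ωB97M-V/def2-TZVP: this step's barrier moves by +3.1 kcal/mol between the two. In its class, 149 steps computed alike, the same change comes to +2.8 kcal/mol in the median and to between +2.2 kcal/mol and +3.6 kcal/mol in eight of ten: this step lies inside that span. Add the class's median to a barrier at B3LYP-D3(BJ)/def2-SVP: in eight of ten or more of these steps the sum lay within 0.8 kcal/mol of the barrier at ωB97M-V/def2-TZVP; on a next step of the class allow for as much. Held against this step: the sum, 51.3 kcal/mol, lies 0.3 kcal/mol from the barrier at ωB97M-V/def2-TZVP, 51.6 kcal/mol: inside the allowance.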